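Bonds to make and break in `Clc1ccccc1[C:1]([CH:10]=[C:6]=[O:5])=[O:8].FC(F)(F)[CH:7]=[O:3]>>FC(F)(F)[C@H:7]1[O:8][C:1](c2ccccc2Cl)=[CH:10][C:6](=[O:5])[O:3]1`: O8-C7 and C6-O3 are the two new bonds, and nothing breaks outright. Every other change is a change of bond order.

Left side first. `[O:5]=[C:6]=[CH:10][C:1](=[O:8])c1ccccc1Cl` is an acylketene: C1 carries the ortho-chlorophenyl group and the carbonyl oxygen O8, C10 carries one hydrogen and links C1 to C6, and C6 is the ketene carbon, double-bonded to C10 and to O5. The other reactant, `[O:3]=[CH:7]C(F)(F)F`, is trifluoroacetaldehyde: C7 carries one hydrogen and the trifluoromethyl group, and O3 is its carbonyl oxygen.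

Now walk round the atoms. O8 has to reach C7, and O3 has to reach C6. The chain O8, C1, C10, C6 is thereby closed through O3 and C7. Counting round the ring of the product `[O:5]=[C:6]1[CH:10]=[C:1](c2ccccc2Cl)[O:8][C@H:7](C(F)(F)F)[O:3]1` gives C7, O8, C1, C10, C6, O3: six atoms, four from the acylketene and two from the aldehyde.

Next, the bookkeeping on the drawn bonds. C7-O3 drops to a single bond, and C7 ends with four different groups: hydrogen, the trifluoromethyl group, O3 and O8. O8-C1 drops to a single bond, so O8 becomes a ring oxygen between C1 and C7. C1-C10 rises to a double bond, and C10-C6 drops to a single bond. Note to self: the ring double bond of the product lies between C1 and C10. O5 is a carbonyl oxygen on C6 on both sides of the arrow, and with O3 attached, C6 ends as the carbonyl carbon of a cyclic ester. The ortho-chlorophenyl group stays on C1 and the trifluoromethyl group stays on C7.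

No structure was relaxed in a solvent: each number there rests on single points at the gas-phase geometries and is set against the gas phase; energies are electronic, at B3LYP-D3(BJ)/def2-SVP, the barrier counted from the complex of the two partners; 0.5 kcal/mol or less counts as about the same.

For this step the calculation finds a barrier of 6.2 kcal/mol in the gas phase.

Acetonitrile raises the barrier by 0.4 kcal/mol in the conductor-like model and raises it by 0.2 kcal/mol in SMD: both count as about the same as in the gas phase.

Toluene raises the barrier by 0.2 kcal/mol in the conductor-like model and raises it by 0.1 kcal/mol in SMD: both count as about the same as in the gas phase.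

In the conductor-like model the barrier comes out about the same in acetonitrile and in toluene: 0.2 kcal/mol apart.

By charge is meant the IAO charge.

The labelled atoms are C1, C6, C10, O5 and O8 of the acylketene and C7 and O3 of the aldehyde; at them O8-C7 and C6-O3 form, C1-C10 rises to a double bond, and O8-C1, C10-C6 and C7-O3 each drop to a single bond.

Signs aside, the labelled atoms bear about as much charge at the transition state as at the reactant end of the path.

In every 100 steps computed alike whose labelled atoms bear about as much charge, signs aside, at the transition state, acetonitrile in the conductor-like model lowers the barrier in 47, raises it in 18 and leaves it about the same in 35: this step belongs to the 35 with about the same barrier; in SMD acetonitrile leaves this step's barrier about the same.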